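Which bonds have to be made and broken here, atom label by atom label? Read the reaction as drawn: `[CH2:9]=[CH2:1].N[CH2:8][NH2:3]>>[H]/[N:3]=[CH:8]\N.[CH3:9][CH3:1]`. A class here gathers steps in which the same bonds change; in this step two carbon-hydrogen bonds form, a carbon-hydrogen bond breaks, a hydrogen-nitrogen bond breaks, a carbon-nitrogen single bond becomes a double bond and a carbon-carbon double bond becomes a single bond; its fellow members are steps that start from two molecules, from a public data set, recomputed here. In the steps of one class the same bonds change and the same ones share an atom; the members have at most 10 non-hydrogen atoms.

Look at the left side. Ethene has two carbons, C1 and C9, joined by a double bond, and each carries two hydrogens. The partner is methanediamine: its one carbon, C8, bears two hydrogens and two amino groups. H8 is one of the hydrogens on C8. N3 is the nitrogen of one amino group, and H3 is one of its two hydrogens. What does the diamine give up? Two hydrogens from neighbouring atoms: C8-H8 breaks and N3-H3 breaks. Which molecule takes them? Ethene does, one at each carbon: H8-C1 forms at one end, H3-C9 forms at the other, and C1-C9 drops to a single bond. C8-N3 rises to a double bond. At the saddle point the reacting atoms form a ring of six atoms: C1, C9, H3, N3, C8 and H8. What is new on the right? You now have ethane, whose two carbons bear three hydrogens each, and formamidine, in which C8 bears one hydrogen and the other amino group and stands double-bonded to N3, which bears one hydrogen.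

Gas phase, electronic energies, barriers from the separated molecules; the geometries come from B3LYP-D3(BJ)/def2-SVP. 37.0 kcal/mol at B3LYP/def2-SVP, 33.1 kcal/mol at B3LYP-D3(BJ)/def2-SVP: this step's barrier moves by -3.9 kcal/mol between the two. In its class, 62 steps computed alike, the same change comes to -5.6 kcal/mol in the median and to between -6.9 kcal/mol and -4.6 kcal/mol in eight of ten: this step lies over the upper end of that span. The barrier at B3LYP-D3(BJ)/def2-SVP of a next step computed alike is estimated by its barrier at B3LYP/def2-SVP with the class's median added, give or take 1.3 kcal/mol: it held in eight of ten or more of these steps. For this step the sum of 37.0 kcal/mol and the median is 31.4 kcal/mol; the barrier at B3LYP-D3(BJ)/def2-SVP is 33.1 kcal/mol, 1.7 kcal/mol away, outside the allowance; without the median the distance is 3.9 kcal/mol. This step belongs to the 62 steps counted.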